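Which groups sit on and next to the reacting atoms of `C[C:6](C)([C:7]#[CH:1])[O:5][S@@:4](=O)c1cccc([N+](=O)[O-])c1>>C[C:6](C)=[C:7]=[CH:1][S:4](=O)(c1cccc([N+](=O)[O-])c1)=[O:5]`?

C6 has four neighbours: two methyl groups, O5 and the alkyne carbon C7. C7 is triply bonded to C1, the end of the chain, and C1 carries one hydrogen. O5 links C6 to S4. S4 is drawn as a stereocentre: besides O5 it bears a doubly bonded oxygen and a benzene ring, and that ring carries a nitro group meta to the sulfur.

As drawn, from left to right, this step is a [2,3] rearrangement of a propargyl sulfinate to an allenyl sulfone.

Which bonds are made and which are lost? C6-O5 breaks and C1-S4 forms. O5 therefore ends up bound to sulfur alone, and the sulfur is joined to the carbon at the far end of the alkyne from C6.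

Which atoms take part in the ring? At the saddle point the reacting atoms form a ring of five atoms: C1, C7, C6, O5 and S4.

What is new in the product? C7-C6 rises to a double bond, and C1-C7, drawn triple in the reactant, is drawn double, so C7 stands between the two double bonds of an allene. O5-S4 rises to a double bond. S4 now bears two doubly bonded oxygens and C1, which makes it a sulfone sulfur, and it is drawn with no stereocentre.

Electronic energies in the gas phase, barriers from the reactant at its lowest located minimum; both levels on geometries from B3LYP-D3(BJ)/def2-SVP.

Between B3LYP-D3(BJ)/def2-SVP and ωB97M-V/def2-TZVP this step's barrier moves by +0.9 kcal/mol: from 29.6 kcal/mol to 30.5 kcal/mol. The median move among 85 steps of its class computed alike is -4.6 kcal/mol; eight of ten are found in the span from -6.4 kcal/mol to +0.5 kcal/mol: this step lies over the upper end of that span. A median move of -4.6 kcal/mol is less than the scatter around it: the allowance counts for more than the median; for a next step computed alike expect the barrier at ωB97M-V/def2-TZVP within 5.1 kcal/mol of its barrier at B3LYP-D3(BJ)/def2-SVP plus the class's median: among the steps counted the allowance covered eight of ten or more. If nothing is added, this step's barrier at B3LYP-D3(BJ)/def2-SVP is 0.9 kcal/mol off the one at ωB97M-V/def2-TZVP; the sum with the median is 25.0 kcal/mol, 5.5 kcal/mol the distance left: outside the allowance; here the barrier at B3LYP-D3(BJ)/def2-SVP taken as it is lies nearer than the sum. The 85 steps counted include this step.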